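`C[Si:2](C)(C)[CH2:7][C:5](c1cccc(Cl)c1)=[O:6]`

Two bonds call for your attention here, Si2-O6 and Si2-C7, one to be made and one to be broken, and you can read both off the reaction as drawn: `C[Si:2](C)(C)[CH2:7][C:5](c1cccc(Cl)c1)=[O:6]>>C[Si:2](C)(C)[O:6][C:5](c1cccc(Cl)c1)=[CH2:7]`. As drawn, from left to right, this step is a 1,3-shift of a silyl group from carbon to oxygen.

Start on the left. What is the reactant? It is a ketone: C5 carries a double bond to O6 and has two further neighbours. One is a benzene ring with a chlorine atom meta to the ring carbon attached to C5. The other is C7, a methylene carbon with two hydrogens. What else sits on C7? Si2 does, and Si2 bears three methyl groups, giving you a trimethylsilyl group on C7. In this structure, O6 is bonded to C5 alone. Do you see any formal charge? There is none on either side of the arrow, and no atom enters or leaves: reactant and product are isomers.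

Now take the labelled atoms one bond at a time. Si2-O6 forms. Si2-C7 breaks. C7-C5 rises to a double bond. C5-O6 drops to a single bond. And what stays untouched? The three methyl groups remain on Si2, the two hydrogens remain on C7, and the chlorinated ring remains on C5.

What do you have on the right, then? A silyl enol ether, in which O6 now bears the trimethylsilyl group and C7 has become a methylene end.

On geometries from B3LYP-D3(BJ)/def2-SVP throughout: electronic energies in the gas phase, with barriers from the reactant at its lowest located minimum. This step's barrier reads 34.1 kcal/mol at B3LYP-D3(BJ)/def2-SVP and 32.5 kcal/mol at B3LYP-D3(BJ)/def2-TZVP, a move by -1.6 kcal/mol. Its class, 118 steps computed alike, has a median of -1.6 kcal/mol for that change, with eight of ten from -2.1 kcal/mol to -1.2 kcal/mol: this step lies inside that span. For a next step of this class computed alike: add the class's median to the barrier at B3LYP-D3(BJ)/def2-SVP and allow for 0.5 kcal/mol: in eight of ten or more of these steps the sum lay that near the barrier at B3LYP-D3(BJ)/def2-TZVP. On this step itself 34.1 kcal/mol with the median added gives 32.5 kcal/mol, 0.0 kcal/mol from the 32.5 kcal/mol at B3LYP-D3(BJ)/def2-TZVP: within that allowance; taken as it is, the barrier at B3LYP-D3(BJ)/def2-SVP misses that at B3LYP-D3(BJ)/def2-TZVP by 1.6 kcal/mol; this step is itself among the 118 steps counted.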